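Let us start with what sits on the reacting atoms, and draw the two molecules: `C1C[C:7](=[CH2:3])[C:5]1=[CH2:2]` and `N#Cc1cccc([CH:8]=[O:1])c1`. In the diene, C2 and C3 are methylene ends, each carrying two hydrogens. C2 is double-bonded to C5 and C3 is double-bonded to C7. C5 and C7 are neighbours in a four-membered ring, and its other two corners are plain methylene groups. In the aldehyde, C8 carries one hydrogen and an aromatic ring, and it is double-bonded to O1. That aromatic ring holds a cyano group in the meta position to C8.

Now we join the two on the board: `C1C[C:7](=[CH2:3])[C:5]1=[CH2:2].N#Cc1cccc([CH:8]=[O:1])c1>>N#Cc1cccc([C@H:8]2[CH2:2][C:5]3=[C:7](CC3)[CH2:3][O:1]2)c1`. C2-C8 forms, C3-O1 forms, and that makes two new bonds. C2-C5 drops to a single bond, C7-C3 drops to a single bond, and C8-O1 drops to a single bond. C5-C7 rises to a double bond. In the drawn product, C8, C2, C5, C7, C3 and O1 make up a ring of six atoms, and the four-membered ring shares C5 and C7 with it.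

Where is the fork, then? Both paths make and break the same bonds, and they go by two names, endo and exo. What tells them apart is how the aromatic ring on C8 is turned relative to the diene at the transition state. On the board the exo path ends at `N#Cc1cccc([C@H]2CC3=C(CC3)CO2)c1` and the endo path ends at `N#Cc1cccc([C@@H]2CC3=C(CC3)CO2)c1`, but these are mirror images, and each path gives both.

Here we bring in a forecaster who saw the structures and none of the numbers. The forecaster reasoned that the hydrogens on C2 and C3 would make no real difference between the paths. The forecaster pictured the aromatic ring on C8 close to the diene carbons on the endo path. The forecaster expected a net attraction from that contact, one that the exo path would lack. The forecaster expected that the endo path would have the lower barrier. It guessed the size of the gap as well.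

Here the level is ωB97M-V/def2-TZVP//B3LYP-D3(BJ)/def2-SVP in the gas phase, energies are told in electronic energy and a barrier is measured from the separated molecules, save where something else is named. On the ordering of the two barriers, the blind forecast that the endo path would have the lower barrier holds: the barrier in electronic energy above the separated molecules at ωB97M-V/def2-TZVP//B3LYP-D3(BJ)/def2-SVP in the gas phase on the endo path, 22.6 kcal/mol, is lower than that on the exo path, 25.5 kcal/mol. The blind forecast of 1.5 kcal/mol for the gap by which the endo path would lie below the other, both barriers taken in electronic energy above the separated molecules at ωB97M-V/def2-TZVP//B3LYP-D3(BJ)/def2-SVP in the gas phase, came out 1.4 kcal/mol too small, which counts as a hit.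

With those two heights on the board, we follow each path to its saddle point. On the exo path the reacting atoms form a ring of six atoms at the transition state, and on the endo path they do the same. Where along the path does each saddle point sit? The transition state is central in both paths.

For the bonds and the atoms, the bond orders are of Wiberg's kind, in the IAO basis and the charges are IAO charges, at B3LYP-D3(BJ)/def2-SVP. Now we ask how far C2-C8 and C3-O1 have come, and what charges C2, C3, C8 and O1 carry. Setting endo beside exo at that point, the two paths are about the same in the share of its change in bond order that C2-C8 has made, the share of its change in bond order that C3-O1 has made, the charge on C2, the charge on C3, the charge on C8 and the charge on O1, all at the transition state.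

We return to the fork. The endo path is favoured over the exo path, of the paths computed. The gap between the two barriers is the number to keep on the board: the barrier in electronic energy above the separated molecules at ωB97M-V/def2-TZVP//B3LYP-D3(BJ)/def2-SVP in the gas phase of the exo path lies 2.9 kcal/mol above that of the endo path.

Next we turn to where the paths end, the two products we drew: the reaction energy in electronic energy between the separate, relaxed molecules of the two sides at ωB97M-V/def2-TZVP//B3LYP-D3(BJ)/def2-SVP in the gas phase on the endo path, -21.9 kcal/mol, and that on the exo path, -21.9 kcal/mol, are about the same. We end with another pair of barriers: the barrier in electronic energy above the separated molecules at B3LYP-D3(BJ)/def2-SVP in the gas phase on the exo path, 20.4 kcal/mol, is higher than that on the endo path, 17.5 kcal/mol.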